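The bonds to be made and broken are read from the labelled reaction `Fc1ccc([Se@:7]([CH2:8][CH3:3])=[O:2])cc1>>[CH2:3]=[CH2:8].Fc1ccc([Se:7][OH:2])cc1`. The step drawn here, read from left to right, is a selenoxide syn elimination. H3-O2 forms, while H3-C3 and C8-Se7 break: one new bond and two lost. The left side is one molecule, the selenoxide `[CH3:3][CH2:8][Se@:7](=[O:2])c1ccc(F)cc1`. Its selenium atom, Se7, is a stereocentre as drawn and bears an aryl ring with fluorine para to selenium. The ethyl group on Se7 is attached through its methylene carbon, C8, and its methyl carbon, C3, carries H3 as one of three hydrogens. Oxygen O2 is drawn with a double bond to Se7 and has no hydrogen on this side. The two bonds that break start from neighbouring carbons, C3 and C8. The right side is two molecules. One is ethene, `[CH2:3]=[CH2:8]`, made up of C3 and C8 with two hydrogens on each; C3-C8 rises to a double bond. The other is the selenenic acid `[OH:2][Se:7]c1ccc(F)cc1`, in which the former H3 is bonded to O2 as a hydroxyl hydrogen. Oxygen and selenium are drawn here with a single bond between them, and Se7 is no longer drawn as a stereocentre. The level is B3LYP-D3(BJ)/def2-SVP in the gas phase, for geometries and harmonic frequencies too; the two reaction energies told here are taken between the separate, relaxed molecules of the two sides, as the product side's energy less the reactant side's; the class is one in which one molecule becomes two. In electronic energy the reaction energy is 6.3 kcal/mol, with zero-point energy 3.7 kcal/mol: this step's correction comes to -2.6 kcal/mol. Zero-point energy is what vibrations hold even at absolute zero; one molecule ends as two, so some vibrations have turned into free motion, and the product side holds less zero-point energy. Whatever the class, over 8,144 computed steps in which one molecule becomes two, the largest with 24 non-hydrogen atoms, the median correction is -3.8 kcal/mol, four in five from -5.0 kcal/mol to -2.4 kcal/mol; for any such step of a class not counted here: take 3.8 kcal/mol off its electronic reaction energy; margin 1.4 kcal/mol. Within the class, over 106 counted steps, the correction has its median at -2.3 kcal/mol; -2.7 kcal/mol to -1.9 kcal/mol holds four of five; the step told here stands inside that range. With the class known, take 2.3 kcal/mol off a further step's electronic reaction energy to get the one with zero-point energy, with a margin of 0.4 kcal/mol, as far as that range reaches from the median; the two margins come from how far the corrections scatter; the error of the level itself is in neither. This step by the coarser rule: 2.5 kcal/mol, against 3.7 kcal/mol from the calculation, a gap of 1.2 kcal/mol, inside that rule's margin of 1.4 kcal/mol. The class's rule yields 6.3 kcal/mol less 2.3 kcal/mol, that is 4.0 kcal/mol, and leaves 0.3 kcal/mol to the computed 3.7 kcal/mol: inside the class's margin of 0.4 kcal/mol; the nearer estimate is the class's.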